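`C[C:5](=[O:6])[O:4][CH2:1][CH2:9]C1CCC1`

The ring of six reacting atoms in which the bonds change runs through H9, C9, C1, O4, C5 and O6 in `C[C:5](=[O:6])[O:4][CH2:1][CH2:9]C1CCC1>>C[C:5]([OH:6])=[O:4].C1CC([CH:9]=[CH2:1])C1`. The step drawn here, read from left to right, is an ester pyrolysis (syn elimination of an acid from a carboxylic or carbonic ester). The left side is one molecule, the acetate ester `C[C:5](=[O:6])[O:4][CH2:1][CH2:9]C1CCC1`. In it O6 is the carbonyl oxygen, and O4 is the ester oxygen, the link between the acetyl carbon C5 and the methylene carbon C1. C5 bears a methyl group. C1 carries no substituent of its own. C9 is another methylene carbon; it bears a cyclobutyl group, whose ring has four carbons, and H9 is one of its two hydrogens. The right side is two molecules, acetic acid `C[C:5](=[O:4])[OH:6]` and the alkene vinylcyclobutane `[CH2:1]=[CH:9]C1CCC1`. One bond is new on this side: H9-O6 forms, and O6 becomes the hydroxyl oxygen of the acid. Two bonds are gone. H9-C9 breaks, which takes H9 from the carbon chain, and C1-O4 breaks, which separates the acid from the alkene. Between the two carbons, C9-C1 rises to a double bond, the vinyl group of the alkene, with the cyclobutyl group on C9. In the acid, C5-O6 drops to a single bond and O4-C5 rises to a double bond, and O4 becomes the carbonyl oxygen. For both reaction energies the reactant side's energy is taken off the product side's: a difference between the separate, relaxed molecules of the two sides; throughout this class one molecule becomes two; the level is B3LYP-D3(BJ)/def2-SVP in the gas phase, for geometries and harmonic frequencies too; each species counts as an ideal gas at 1 atm, 298.15 K. This step's reaction energy is 20.7 kcal/mol in electronic energy and 5.1 kcal/mol in free energy: a correction of -15.6 kcal/mol. By itself the entropy term is -12.9 kcal/mol: each of the two products has translation and rotation of its own, where the one reactant had a single share; the remaining -2.7 kcal/mol of the correction comes from zero-point energy and thermal enthalpy. Taking every class together, over 8,144 computed steps in which one molecule becomes two, none larger than 24 non-hydrogen atoms, the corrections centre on a median of -15.1 kcal/mol, with four in five between -17.1 kcal/mol and -13.3 kcal/mol; for a similar step of a class not counted here: take 15.1 kcal/mol off its electronic reaction energy; margin 2.0 kcal/mol. The margin is too narrow for some kinds of splitting, though, which take off about 18 kcal/mol. Set apart as this class, 226 counted steps show a median correction of -14.9 kcal/mol, with -15.9 kcal/mol to -14.0 kcal/mol for four in five; this step's own correction lies inside that range. For a further step of the class: take 14.9 kcal/mol off its electronic reaction energy to obtain the one in free energy; margin 1.0 kcal/mol, that range's farthest reach from its median; it is the correction's spread that the margin measures: how accurate the reaction energy is at this level is another matter. On this step, by the count of molecules alone, 20.7 kcal/mol less 15.1 kcal/mol gives 5.6 kcal/mol, 0.5 kcal/mol from the computed 5.1 kcal/mol: inside the count's margin of 2.0 kcal/mol. The class's rule yields 20.7 kcal/mol less 14.9 kcal/mol, that is 5.8 kcal/mol, and leaves 0.7 kcal/mol to the computed 5.1 kcal/mol: inside the class's margin of 1.0 kcal/mol; here the coarser rule comes nearer.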